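`C=[C:1](C/[C:4](O)=[CH:3]\N)[CH:8]=O`

A: Look at the ring in which the bonds change: C1, C4, C3 and C8, a ring of four reacting atoms at the saddle point. The reactant is `C=[C:1](C/[C:4](O)=[CH:3]\N)[CH:8]=O`. C1 carries the aldehyde carbon C8 and an outer methylene group, and a methylene bridge links C1 to C4.

B: And C4 bears the hydroxyl group and is doubly bonded to C3, the carbon with the amino group. What has to happen?

A: C4-C1 forms, and with the bridging methylene that closes a three-membered carbon ring in the product `C=[C:1]1C[C:4]1(O)[CH:3](N)[CH:8]=O`. C1-C8 breaks, which frees the formyl group from C1. C8-C3 forms, and the formyl group ends up on the carbon that bears the amino group. C4-C3 drops to a single bond.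

B: So the formyl group moves from C1 to C3 while C1 takes C4 in exchange. Two bonds form and one breaks in the same step. Where were the structures optimised?

A: The saddle point and the minima on both sides were optimised at B3LYP-D3(BJ)/def2-SVP; every other level is a single point on those structures.

B: Then state your conventions before any energy.

A: Here they are: barriers are counted from the minimum at the reactant end of the path; unless something else is named they are given in electronic energy, in the gas phase, at B3LYP-D3(BJ)/def2-SVP.

B: How high is the climb at the level of the geometries, and where does the path end?

A: The calculation finds a barrier of 74.4 kcal/mol in electronic energy above the minimum at the reactant end of the path at B3LYP-D3(BJ)/def2-SVP in the gas phase. For the far end of the path it has a reaction energy in electronic energy between the minima at the two ends of the path at B3LYP-D3(BJ)/def2-SVP in the gas phase that comes to 30.1 kcal/mol.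

B: What comes out at the next level?

A: The single points yield a barrier of 74.3 kcal/mol in electronic energy above the minimum at the reactant end of the path at B3LYP/def2-SVP//B3LYP-D3(BJ)/def2-SVP in the gas phase. As for the shift, set against B3LYP-D3(BJ)/def2-SVP, B3LYP/def2-SVP//B3LYP-D3(BJ)/def2-SVP moves the barrier, counted from the minimum at the reactant end of the path, by 0.1 kcal/mol, which counts as about the same, both in electronic energy in the gas phase. The product side comes with a reaction energy in electronic energy between the minima at the two ends of the path at B3LYP/def2-SVP//B3LYP-D3(BJ)/def2-SVP in the gas phase that comes to 30.0 kcal/mol.

B: And the remaining level, which differs from the first in both parts of its name?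

A: On the same structures we obtain a barrier of 73.0 kcal/mol in electronic energy above the minimum at the reactant end of the path at M06-2X/def2-TZVP//B3LYP-D3(BJ)/def2-SVP in the gas phase. The two minima are separated by a reaction energy in electronic energy between the minima at the two ends of the path at M06-2X/def2-TZVP//B3LYP-D3(BJ)/def2-SVP in the gas phase that comes to 24.6 kcal/mol.

B: And the shift of the barrier against the geometries' own level?

A: Computed side by side, set against B3LYP-D3(BJ)/def2-SVP, M06-2X/def2-TZVP//B3LYP-D3(BJ)/def2-SVP lowers the barrier, counted from the minimum at the reactant end of the path, by 1.4 kcal/mol, both in electronic energy in the gas phase.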